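On seeing `C[NH:2][CH2:4][C:9](C)(N)[O:8]C` drawn next to `C[NH:2][C:9](C)(N)[CH2:4][O:8]C`, the forecaster thought of a swap of two groups across one carbon-carbon bond. The methylamino group has to leave the methylene carbon C4 and end up on C9. The methoxy group has to go the other way, from C9 to C4. In labels, C4-N2 breaks and C9-O8 breaks, while C9-N2 forms and C4-O8 forms. The bond between C4 and C9 is there on both sides of the arrow, so the reacting atoms close a ring of four atoms at the saddle point.

The forecaster reasoned that nothing is won in conjugation by the swap and that the only push would come from the electronic differences between the two carbons. It expected a very costly step for that reason, above what ordinary pericyclic steps ask.

On the two breaking bonds, the forecaster argued from what sits on each carbon. C9 carries a methyl group and a free amino group beside the methoxy group. The forecaster thought that the lone pair of this amino nitrogen could feed into C9 as the oxygen pulls away, so that loss of the methoxy group should be the easier part of the exchange. C4 bears only the departing methylamino group, and the forecaster assumed that it would get no such help. It therefore expected C9-O8 to be the more stretched of the two at the saddle point, with C4-N2 stretched less. Both were expected in the range of partly broken bonds to heteroatoms.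

On the position of the saddle point, the forecaster reasoned that the two ends should lie close in energy, since each has one carbon with two heteroatoms and one carbon with a single heteroatom. It expected a central transition state on those grounds.

Now to the optimised structures. The oxygen bond of the starting material shows up with C9-O8 measuring 1.44 Å at the reactant end of the path. The saddle point has C9-O8 measuring 2.51 Å at the transition state. On this distance, the forecast of 2.20 Å for C9-O8 came out 0.31 Å too short.

The nitrogen bond to the methylene carbon comes next. The starting geometry has C4-N2 measuring 1.45 Å at the reactant end of the path. In the saddle-point geometry one finds C4-N2 measuring 1.60 Å at the transition state. The forecast of 2.05 Å for C4-N2 came out 0.45 Å too long.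

The two new bonds complete the four-atom ring, with C9-N2 measuring 1.68 Å and C4-O8 measuring 2.25 Å. The vibration that carries the molecule over the top has a single imaginary frequency of 481i cm-1.

How far has each bond come at that point? A word on the bookkeeping: the charges are IAO charges and the bond orders are of Wiberg's kind, in the IAO basis, at B3LYP-D3(BJ)/def2-SVP. For the departing oxygen, C9-O8 has made 97% of its change in bond order at the transition state. For the departing nitrogen, C4-N2 has made 28% of its change in bond order. Of the bonds being made, C9-N2 has made 64% of its change in bond order, and C4-O8 has made 13% of its change in bond order. The oxygen atom itself goes from O8 with a charge of -0.42 e at the reactant end of the path to O8 with a charge of -0.77 e at the transition state. Averaged over the ring, the four forming and breaking bonds have made 51% of their change in bond order on average. Regarding where the saddle point sits, the blind forecast that the transition state would be central holds: this is a central transition state.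

That leaves the energies, and for these what follows is electronic energy at ωB97M-V/def2-TZVP on geometries from B3LYP-D3(BJ)/def2-SVP in the gas phase wherever nothing else is named, with each barrier counted from the minimum at the reactant end of the path. Between the two isomers the calculation gives a reaction energy of 0.1 kcal/mol in electronic energy between the minima at the two ends of the path at ωB97M-V/def2-TZVP//B3LYP-D3(BJ)/def2-SVP in the gas phase. The climb to the four-atom ring comes out as a barrier of 75.3 kcal/mol in electronic energy above the minimum at the reactant end of the path at ωB97M-V/def2-TZVP//B3LYP-D3(BJ)/def2-SVP in the gas phase. For that height, the blind forecast of 58.0 kcal/mol for the barrier in electronic energy above the minimum at the reactant end of the path at ωB97M-V/def2-TZVP//B3LYP-D3(BJ)/def2-SVP in the gas phase came out 17.3 kcal/mol too low.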